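`COc1ccc([N+:8]([CH-:1][C:5](C)=[CH2:3])=[CH2:2])cc1>>COc1ccc([N:8]2[CH:1]=[C:5](C)[CH2:3][CH2:2]2)cc1`

`C[C:5](=[CH2:3])[CH-:1][N+:8](c1cccc(C#N)c1)=[CH2:2]>>C[C:5]1=[CH:1][N:8](c2cccc(C#N)c2)[CH2:2][CH2:3]1`

The pair shown is made of two reactions of a single class: each time, from left to right as drawn, a 1,5-electrocyclisation of a C-vinyl azomethine ylide.

The single change between the two structures is the group on N8: 4-methoxyphenyl in the 4-methoxyphenyl member, 3-cyanophenyl in the 3-cyanophenyl member. In each member the left-hand side is an open chain carrying formal charges: N8 is positive, joined by a double bond to the methylene carbon C2 and by a single bond to C1, which is negative. C1 is bonded to C5, and C5 is joined by a double bond to the methylene carbon C3. The right-hand side is a neutral five-membered ring of N8, C1, C5, C3 and C2. The new bond on the right-hand side is C2-C3, which forms between the two methylene ends. C1-C5 rises to a double bond. N8-C2 drops to a single bond. C5-C3 drops to a single bond. The formal charges on N8 and C1 are gone. On both sides the changed group stands directly on N8, an atom whose bonds change. Within that group, the methoxy substituent lies para and the cyano substituent meta to the ring carbon bonded to N8, further off from the atoms whose bonds change.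

The reaction energies compared are electronic ones, from the single level B3LYP-D3(BJ)/def2-SVP; for both members the reaction energy is taken between the reactant and the product, each at its lowest located minimum, right-hand side less left-hand side; the same structures, those optimised in the gas phase, are used in both media; lower means more negative or less positive, and a lower member is named only where the two differ by more than 1.0 kcal/mol. For the reaction energy in the gas phase the calculation returns -43.1 kcal/mol for the 4-methoxyphenyl member and -48.0 kcal/mol for the 3-cyanophenyl member; the difference comes to 4.9 kcal/mol, and the lower value belongs to the 3-cyanophenyl member. In a conductor-like polarizable continuum model of toluene, -42.8 kcal/mol is computed as the reaction energy of the 4-methoxyphenyl member, -47.9 kcal/mol as that of the 3-cyanophenyl member; the difference comes to 5.1 kcal/mol, and the lower value belongs to the 3-cyanophenyl member. The difference, the 3-cyanophenyl member's reaction energy less the 4-methoxyphenyl member's, is itself a reaction energy: that of a formal exchange, the 3-cyanophenyl member's reaction run forwards and the 4-methoxyphenyl member's run backwards. The 4-methoxyphenyl member's reaction energy shifts by +0.3 kcal/mol between the gas phase and the conductor-like model of toluene; the 3-cyanophenyl member's shifts by +0.1 kcal/mol; that takes the difference from -4.9 kcal/mol to -5.1 kcal/mol: a change of 0.2 kcal/mol. The count for this class covers 154 pairs built from 112 reactions: 0.4 kcal/mol is the median size of a difference's change, 0.8 kcal/mol that of a reaction energy's shift; in eight pairs out of ten the change is 0.7 kcal/mol or less; ranking is possible in the gas phase for 132 pairs: in the conductor-like model of toluene the ranking comes out the same in 125, opposite in none, too close to call in 7; this pair was itself counted for the class. If a further pair from the class is to be judged, the difference in the conductor-like model of toluene can be put equal to the one in the gas phase, a rule that is off by 0.7 kcal/mol or less eight times out of ten; the ranking is kept in 125 of 132 ranked pairs; a difference changes by 0.4 kcal/mol in the median, a reaction energy on its own shifts by 0.8 kcal/mol: at least twice as much; whether the continuum model is right in itself, these counts do not say. In this pair the difference changes by 0.2 kcal/mol, within the rule's 0.7 kcal/mol; and the 3-cyanophenyl member keeps the lower reaction energy from the gas phase to the conductor-like model of toluene.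

How often such an estimate holds was counted on some computed cases of the class; for further cases it may hold less often.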